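`C[C@@H:3](C(F)(F)F)/[CH:9]=[CH:6]\[CH:5]=[CH2:8]`

H3-C8 forms and H3-C3 breaks in this reaction: `C[C@@H:3](C(F)(F)F)/[CH:9]=[CH:6]\[CH:5]=[CH2:8]>>C/[C:3](C(F)(F)F)=[CH:9]/[CH:6]=[CH:5]\[CH3:8]`. As drawn, from left to right, this step is a [1,5]-sigmatropic hydrogen shift.

The reactant is a conjugated diene attached to a stereocentre. That stereocentre is C3, which bears a methyl group, a trifluoromethyl group, the hydrogen H3 and the diene chain through C9. The reacting chain runs C3, C9, C6, C5, C8: five carbons, with double bonds drawn at C9-C6 and C5-C8 and a single bond drawn at C6-C5. C9, C6 and C5 each bear one hydrogen, and C8 is a methylene end. The C9-C6 double bond is drawn cis, with C3 and C5 on the same side of it.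

H3 is the one atom that changes partner: as drawn, it is bonded to C3 on the left and to C8 on the right. H3-C3 breaks and H3-C8 forms. All four carbon-carbon bonds of the chain change as well. C3-C9 rises to a double bond, and C6-C5 rises to a double bond. C9-C6 drops to a single bond, and C5-C8 drops to a single bond. The methyl and trifluoromethyl groups on C3 stay attached throughout, and the hydrogens on C9, C6 and C5 stay where they are.

The product, `[CH3:8]/[CH:5]=[CH:6]\[CH:9]=[C:3](\C)C(F)(F)F`, is again a conjugated diene, with its new double bonds at C3-C9 and C6-C5. C3 is now an alkene carbon bearing the methyl and trifluoromethyl groups, and its stereocentre is gone. C8, holding H3, is a new methyl group. The C6-C5 double bond is drawn cis, with C9 and C8 on the same side of it.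

In this class one molecule passes through the saddle point; level, geometries and harmonic frequencies: B3LYP-D3(BJ)/def2-SVP; an ideal gas, 298.15 K, 1 atm; barriers count from the reactant at its lowest located minimum. The Gibbs free energy of activation is the electronic barrier plus the changes in zero-point energy and thermal enthalpy, plus the entropy term, which is minus the temperature times the change in entropy. A correction of -1.4 kcal/mol leads from 37.2 kcal/mol in electronic energy to 35.8 kcal/mol in free energy. 610 reactions of the class are counted: their median correction is -1.9 kcal/mol, and four of five run from -2.9 kcal/mol to -1.1 kcal/mol; here it lies inside that range. For a further reaction of the class: its electronic barrier less 1.9 kcal/mol, margin 1.0 kcal/mol: enough in at least four of five counted reactions. Here: 37.2 kcal/mol less 1.9 kcal/mol leaves 35.3 kcal/mol, against 35.8 kcal/mol computed: 0.5 kcal/mol apart, inside the margin.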